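`C[C:5](=[CH2:6])[C:4](F)=[CH2:9].COC(OC)[CH:8]=[O:7]>>COC(OC)[C@H:8]1[CH2:6][C:5](C)=[C:4](F)[CH2:9][O:7]1` and `C[C:5](=[CH2:6])[C:4](F)=[CH2:9].CC(=O)OC[CH:8]=[O:7]>>CC(=O)OC[C@@H:8]1[CH2:6][C:5](C)=[C:4](F)[CH2:9][O:7]1`.

The two reactions shown share their class: either one, taken from left to right as drawn, is a hetero-Diels-Alder reaction of a diene with a heterodienophile.

Single change between the two: the group on C8, dimethoxymethyl in the dimethoxymethyl member, acetoxymethyl in the acetoxymethyl member. Left-hand side of each: two molecules. One is the fluorinated diene, with C6 and C9 as its methylene ends, methyl on C5 and fluorine on C4. The other is an aldehyde whose carbonyl is C8 and O7. Right-hand side of each: one molecule, a six-membered ring of O7, C8, C6, C5, C4 and C9. Bond changes, the same for both members: C6-C8 and C9-O7 are new bonds. C6-C5 drops to a single bond, C4-C9 drops to a single bond, and C8-O7 drops to a single bond. C5-C4 rises to a double bond. The changed group sits directly on C8, an atom whose bonds change. On the left-hand side C8 is the aldehyde carbon; on the right-hand side it is the ring carbon bonded to O7 and C6. In the dimethoxymethyl member the atom attached to C8 is a carbon bearing two methoxy groups. In the acetoxymethyl member it is a methylene carbon bearing the acetoxy oxygen, with the ester carbonyl one atom beyond that oxygen.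

A difference of 1.0 kcal/mol or less is too close to call; above that, the lower reaction energy is the more negative or less positive one; what is compared throughout is the electronic reaction energy in the gas phase; the four numbers rest on the structures optimised at B3LYP-D3(BJ)/def2-SVP; a reaction energy is, for both members, the difference between the separate, relaxed molecules of the two sides, left-hand side subtracted from right-hand side.

At B3LYP/def2-SVP the reaction energy of the dimethoxymethyl member is -25.4 kcal/mol and that of the acetoxymethyl member -22.1 kcal/mol; the two differ by 3.3 kcal/mol, with the dimethoxymethyl member the lower.

The dimethoxymethyl member's reaction energy at B3LYP-D3(BJ)/def2-SVP amounts to -31.5 kcal/mol, the acetoxymethyl member's to -28.8 kcal/mol; the dimethoxymethyl member's reaction energy is the lower of the two, by 2.7 kcal/mol.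

On paper, the acetoxymethyl member's reaction forwards and the dimethoxymethyl member's backwards add up to an exchange, whose energy is the acetoxymethyl member's reaction energy less the dimethoxymethyl member's.

From B3LYP/def2-SVP to B3LYP-D3(BJ)/def2-SVP, -6.1 kcal/mol is the shift of the dimethoxymethyl member's reaction energy and -6.7 kcal/mol that of the acetoxymethyl member's; the difference between the two changes by 0.6 kcal/mol, from +3.3 kcal/mol to +2.7 kcal/mol.

From 1,358 reactions of this class 1,499 pairs were formed and counted: the median shift of a reaction energy is 6.8 kcal/mol in size, the median change of a difference 0.4 kcal/mol; eight in ten differences change by 1.3 kcal/mol or less; of 1,148 pairs with a lower member at B3LYP/def2-SVP, that member is still the lower at B3LYP-D3(BJ)/def2-SVP in 1,013, the other one in 6, and the call is too close in 129; the pairs counted for the class include this pair.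

For one more pair from the class, take the difference as it stands at B3LYP/def2-SVP and use that value at B3LYP-D3(BJ)/def2-SVP: eight pairs out of ten stay within 1.3 kcal/mol; in 1,013 of the 1,148 ranked pairs the lower member stays the same; for a single reaction energy the median shift is 6.8 kcal/mol: at least twice a difference's 0.4 kcal/mol; whether either level is right in itself, these counts do not say.

Carried over unchanged, this pair's difference would be off by 0.6 kcal/mol, within the 1.3 kcal/mol allowed; at B3LYP/def2-SVP as at B3LYP-D3(BJ)/def2-SVP, the lower reaction energy belongs to the dimethoxymethyl member.

How often such an estimate holds was counted on some computed cases of the class; for further cases it may hold less often.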